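In `CC(C)[C:7]#[CH:1].C[BH:8]C>>CC(C)[C:7](=[CH2:1])[B:8](C)C` you have to make C7-B8 and C1-H8, and you have to break B8-H8. What are the two molecules on the left? One is the terminal alkyne `C#CC(C)C`, the other is dimethylborane, `CBC`. The step drawn here, read from left to right, is a hydroboration of an alkyne by a free monomeric borane, boron and hydrogen adding to one side over four centres.

Now take the atoms one at a time, and keep the labelled reaction in front of you. Count those that take part: C7, C1, B8 and H8, four in all. Start with the alkyne. C7 and C1 are its two triply bonded carbons. Which of them is the end of the chain? C1: it carries one hydrogen and nothing else besides C7. C7 carries no hydrogen; its remaining bond goes to the central carbon of an isopropyl group. That central carbon holds two methyl groups and one hydrogen of its own, and it is the group standing next to the reacting atoms on the alkyne side.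

Turn to the borane. What does B8 hold? Three things: two methyl groups and H8. H8 is the one hydrogen on boron, and it is the atom that changes its neighbour: it leaves B8 and ends on C1.

Where does boron go? To C7, the carbon that bears the isopropyl group, while the hydrogen goes to the terminal carbon C1. You can read that placement straight off the labels.

What do you find in the product, `[CH2:1]=[C:7]([B:8](C)C)C(C)C`? C7 holds three neighbours: the central carbon of the isopropyl group, B8 through the new bond C7-B8, and C1 through a double bond. C7-C1, triple on the left, stands double on the right. C1 is a methylene end: it carries the former H8, through the new bond C1-H8, and the hydrogen it brought along. B8 has C7 as its third neighbour, in the place that H8 held. The isopropyl group and the two methyl groups on boron are drawn alike on both sides.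

At B3LYP-D3(BJ)/def2-SVP in the gas phase: electronic energies, counted from the complex of the two partners; a bond's progress is the share made of its change in Wiberg bond order between the path's two ends. 5.9 kcal/mol is the barrier, -44.9 kcal/mol the reaction energy. The saddle point in numbers: C7-B8 1.76 Å (bond order 0.56), C1-H8 1.78 Å (bond order 0.15) and B8-H8 1.25 Å (bond order 0.73). The 92 steps of its class, computed alike, have a median of 28% for how far the three forming and breaking bonds have come at the saddle point, and eight of ten lie between 21% and 34%; here it is 31% on the mean: this step lies inside that span. These steps split at their median reaction energy, -48.9 kcal/mol: the more downhill half has its saddle points at a median of 26%, the other half at 29%: 3 points apart, the more downhill half the less far along, but step by step the tie is weak (a correlation of +0.27 between reaction energy and progress; under +0.50): in this class the two halves do not part clearly; this step is of the less downhill half. Taken class by class, 167 classes computed alike: the classes' saddle points lie at a median of 26% in the third with the most downhill median reaction energies (-107.9 kcal/mol to -35.0 kcal/mol), 39% in the middle third, 51% in the third at the uphill end (-7.8 kcal/mol to +38.4 kcal/mol); this step's class, at -48.9 kcal/mol, belongs to the first third; for related steps textbooks know this direction, the more downhill the earlier the saddle point, as the Hammond postulate. Within 7 points of the median of this step's class: there lie eight of ten or more of its steps, and so much a next step of the class has to allow for.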